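Student: How much does the barrier of this compound depend on the level of theory, if I keep the structures and change only the level?

Tutor: Let us go slowly and start with the drawing, `CO[C@@H]1[C@@H](C#N)[C@H:7]2[N:1]=[N:2][C@:4]1(C)[N:9]=[N:8]2`. Two bridgehead atoms, C4 and C7, carry the reacting bonds. C4 bears a methyl group, and the ring carbon next to it bears the methoxy group. C7 bears a hydrogen, and the ring carbon next to it bears the cyano group. Those two substituted carbons form one bridge between C4 and C7. The second bridge is N1 and N2, joined by a double bond, with N1 on C7 and N2 on C4. The third bridge is N8 and N9, also joined by a double bond, with N8 on C7 and N9 on C4.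

Now write the step out in full: `CO[C@@H]1[C@@H](C#N)[C@H:7]2[N:1]=[N:2][C@:4]1(C)[N:9]=[N:8]2>>CO[C@@H]1[C@@H](C#N)[CH:7]=[N:1][N:2]=[C:4]1C.[N:8]#[N:9]`.

As drawn, from left to right, this step is a retro-Diels-Alder loss of dinitrogen from the bicyclic adduct of an azine and an alkene.

Read the two sides against each other, atom by atom. Two bonds break, C4-N9 and N8-C7. That frees N8 and N9 as dinitrogen, `N#N`, and leaves the ring `CO[C@H]1[C:4](C)=[N:2][N:1]=[CH:7][C@@H]1C#N`. In that ring C7-N1 rises to a double bond, C4-N2 rises to a double bond, and N1-N2 drops to a single bond, while in the dinitrogen N8-N9 rises to a triple bond.

The saddle point of this step and the minima on both sides were optimised at B3LYP-D3(BJ)/def2-SVP in gas phase. That is the geometry's own level. Every other level here is a single point on those structures. So your question splits into three smaller ones. What does each other level do to the barrier? How high is the barrier at each level? And what reaction energy belongs to each?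

We need a convention before any energy can be stated. Barriers are counted from the reactant at its lowest located minimum; unless something else is named they are given in electronic energy, in the gas phase, at B3LYP-D3(BJ)/def2-SVP.

Take the shifts one at a time. Begin with the level that keeps the basis set of the geometry's own level. Set against B3LYP-D3(BJ)/def2-SVP, B3LYP/def2-SVP//B3LYP-D3(BJ)/def2-SVP moves the barrier, counted from the reactant at its lowest located minimum, by 0.3 kcal/mol, which counts as about the same, both in electronic energy in the gas phase.

Now change the basis set. Set against B3LYP-D3(BJ)/def2-SVP, B3LYP/6-31G(d)//B3LYP-D3(BJ)/def2-SVP moves the barrier, counted from the reactant at its lowest located minimum, by 0.4 kcal/mol, which counts as about the same, both in electronic energy in the gas phase (this shift includes the effect of dropping the dispersion correction).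

The third change replaces both functional and basis set. Set against B3LYP-D3(BJ)/def2-SVP, ωB97X-D/6-311+G(d,p)//B3LYP-D3(BJ)/def2-SVP raises the barrier, counted from the reactant at its lowest located minimum, by 3.1 kcal/mol, both in electronic energy in the gas phase.

With the shifts in hand, turn to the barriers themselves, in the same order, starting from the geometry's own level. The saddle point stands at a barrier of 8.9 kcal/mol at B3LYP-D3(BJ)/def2-SVP in the gas phase, in electronic energy, above the reactant at its lowest located minimum. Next comes a barrier of 8.6 kcal/mol at B3LYP/def2-SVP//B3LYP-D3(BJ)/def2-SVP in the gas phase, in electronic energy, above the reactant at its lowest located minimum. Then there is a barrier of 8.5 kcal/mol at B3LYP/6-31G(d)//B3LYP-D3(BJ)/def2-SVP in the gas phase, in electronic energy, above the reactant at its lowest located minimum. The fourth value is a barrier of 12.0 kcal/mol at ωB97X-D/6-311+G(d,p)//B3LYP-D3(BJ)/def2-SVP in the gas phase, in electronic energy, above the reactant at its lowest located minimum.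

That leaves the two ends of the path, the bicyclic reactant on one side and the ring with dinitrogen on the other. Keep the same order of levels here too. The series opens with a -33.8 kcal/mol reaction energy at B3LYP-D3(BJ)/def2-SVP in the gas phase, in electronic energy, between the separate, relaxed molecules of the two sides. Next comes a -39.2 kcal/mol reaction energy at B3LYP/def2-SVP//B3LYP-D3(BJ)/def2-SVP in the gas phase, in electronic energy, between the separate, relaxed molecules of the two sides. Then there is a -37.1 kcal/mol reaction energy at B3LYP/6-31G(d)//B3LYP-D3(BJ)/def2-SVP in the gas phase, in electronic energy, between the separate, relaxed molecules of the two sides. The fourth value is a -35.7 kcal/mol reaction energy at ωB97X-D/6-311+G(d,p)//B3LYP-D3(BJ)/def2-SVP in the gas phase, in electronic energy, between the separate, relaxed molecules of the two sides.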